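Which bonds have to be made in `C[C:6](C)=[S+:9][O-:7].C[C:5]#[C:1]c1ccc([N+](=O)[O-])cc1>>C[C:6]1(C)[S:9][O:7][C:5](C)=[C:1]1c1ccc([N+](=O)[O-])cc1`? You need two of them: C6-C1 and O7-C5. The step drawn here, read from left to right, is a 1,3-dipolar cycloaddition of a sulfine (a thiocarbonyl oxide) to an alkyne. And what has to break? As drawn, no atom leaves its partner here, and the other changes are changes of bond order. Take the sulfine. C6 carries two methyl groups and a double bond to S9. S9 carries the positive formal charge and is joined by a single bond to O7, which carries the negative one. What does the alkyne bring? Its triple bond runs between C5 and C1. C5 carries a methyl group, and C1 carries a phenyl ring with a nitro group para to the alkyne. Now pair the ends, and you see that C6 of the sulfine bonds to C1, while O7 bonds to C5, the carbon with the methyl group. What becomes of the old multiple bonds? C6-S9 drops to a single bond. C1-C5, triple in the alkyne, is a double bond in the product. And the formal charges? S9 and O7 carry none in the product. What have you built? You have a five-membered ring, in the sequence C6, S9, O7, C5, C1. At the saddle point, the reacting atoms form a ring of five atoms. The barriers told here are electronic energies, all at B3LYP-D3(BJ)/def2-SVP; the zero of every barrier is the separated molecules; no structure was relaxed in a solvent model: each such model acts on the gas-phase geometries as they are. This step's barrier stands at 11.3 kcal/mol in the gas phase and at 13.3 kcal/mol in a conductor-like polarizable continuum model of toluene: a change of +2.0 kcal/mol. Taking the 695 counted steps of the class together, the barrier shifts by a median of +1.7 kcal/mol, in eight of ten steps by +0.9 kcal/mol to +2.3 kcal/mol; this step belongs to those counted and lies within that span. Turning to a further step of this class, to get the barrier in the conductor-like model of toluene, add 1.7 kcal/mol to the one in the gas phase, plus or minus 0.8 kcal/mol, the farthest that the span runs from its median; such a margin leaves the continuum model's own error aside. For the step at hand, 11.3 kcal/mol plus 1.7 kcal/mol gives 13.0 kcal/mol; the barrier computed in the conductor-like model of toluene is 13.3 kcal/mol, so that 0.3 kcal/mol lies between the two, inside the margin; with nothing added the gap would be 2.0 kcal/mol. Oxidised sulfur needs a larger basis than def2-SVP. This step's gas-phase barrier is better taken from ωB97M-V/def2-TZVP, which on the same geometries gives 22.4 kcal/mol.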